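`N#Cc1cccc([C@@H:4]([F:7])[CH2:1][SiH3:6])c1>>N#Cc1cccc([CH:4]=[CH2:1])c1.[F:7][SiH3:6]`

`c1ccc([C@H:4]([F:7])[CH2:1][SiH3:6])nc1>>[F:7][SiH3:6].c1ccc([CH:4]=[CH2:1])nc1`

Taken from left to right as drawn, the one reaction is a four-centre beta-elimination of a 2-substituted ethylsilane and so is the other.

In both reactions the reacting atoms are the same four: Si6, C1, C4 and F7. On the left-hand side of each stands one molecule, a two-carbon chain in which C1 bears the silyl group through Si6 and C4 bears F7 and an aromatic ring. On the right-hand side of each stand two molecules: an alkene with the ring on C4, and fluorosilane. The new bond is Si6-F7. C1-C4, a single bond on the left-hand side, rises to a double bond on the right-hand side. The bonds that are gone are Si6-C1 and C4-F7. The one group changed is the ring on C4. In the 3-cyanophenyl member it is a benzene ring with a cyano group at the meta position; in the 2-pyridyl member it is a pyridine ring joined to C4 through the ring carbon next to the nitrogen. On both sides of each reaction this ring stands directly on C4, an atom whose bonds change. The ring nitrogen lies one bond away from the ring carbon bearing C4, and the cyano group sits two ring positions away from that carbon.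

The same structures, those optimised in the gas phase, are used in both media; reaction energies are ranked with their signs, the more negative being the lower, and not ranked at 1.0 kcal/mol or less apart; either member's reaction energy is a difference between the separate, relaxed molecules of the two sides: right-hand side less left-hand side; neither the kind of energy nor the level changes: each number is an electronic reaction energy at B3LYP-D3(BJ)/def2-SVP.

The reaction energies in the gas phase are -9.6 kcal/mol (the 3-cyanophenyl member) and -7.3 kcal/mol (the 2-pyridyl member): a difference of 2.3 kcal/mol, and the 3-cyanophenyl member lies lower.

In a conductor-like polarizable continuum model of acetonitrile the 3-cyanophenyl member shows a reaction energy of -10.1 kcal/mol, the 2-pyridyl member one of -8.9 kcal/mol; the two differ by 1.2 kcal/mol, with the 3-cyanophenyl member the lower.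

The difference, the 2-pyridyl member's reaction energy less the 3-cyanophenyl member's, is what a formal exchange would cost or give: the 2-pyridyl member's reaction forwards together with the 3-cyanophenyl member's backwards.

From the gas phase to the conductor-like model of acetonitrile, -0.5 kcal/mol is the shift of the 3-cyanophenyl member's reaction energy and -1.6 kcal/mol that of the 2-pyridyl member's; the difference reads +2.3 kcal/mol in the gas phase and +1.2 kcal/mol in the conductor-like model of acetonitrile and so changes by 1.1 kcal/mol.

In this class, where 104 pairs of 88 reactions are counted, a reaction energy shifts by 0.4 kcal/mol in the median, a difference by 0.3 kcal/mol (sizes only); eight in ten differences change by 0.8 kcal/mol at most; ranking is possible in the gas phase for 73 pairs: in the conductor-like model of acetonitrile the ranking comes out the same in 71, opposite in none, too close to call in 2; this pair was itself counted.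

If the pair is a new one of this class, carry the difference in the gas phase over unchanged; eight times out of ten the difference in the conductor-like model of acetonitrile lies within 0.8 kcal/mol of that; the lower member stays the lower in 71 of 73 pairs that can be ranked; one reaction energy alone shifts by 0.4 kcal/mol in the median, more than the 0.3 kcal/mol of a difference but short of double; what is measured is the change of medium, not the error of the continuum model.

This pair: a change of 1.1 kcal/mol in the difference, outside the 0.8 kcal/mol that covers eight pairs in ten; the ranking is the same both times: the 3-cyanophenyl member lies lower in the gas phase and in the conductor-like model of acetonitrile.

How often such an estimate holds was counted on some computed cases of the class; for further cases it may hold less often.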